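`Fc1ccc([C:3]#[N+:6][O-:7])cc1.C[C:9](C)=[CH2:5]>>C[C:9]1(C)[O:7][N:6]=[C:3](c2ccc(F)cc2)[CH2:5]1`

`Fc1ccc([C:3]#[N+:6][O-:7])cc1.C[C:9](F)=[CH2:5]>>C[C@:9]1(F)[O:7][N:6]=[C:3](c2ccc(F)cc2)[CH2:5]1`

The two reactions drawn here belong to one class: read from left to right, each is a 1,3-dipolar cycloaddition of a nitrile oxide to an alkene.

Same in both: the nitrile oxide. It has a para-fluorophenyl ring on C3, C3 triple-bonded to N6, and O7 on N6, with a formal plus charge on N6 and a formal minus charge on O7. Also the same in both: the alkene has a terminal methylene, C5, double-bonded to C9, and C9 carries one methyl group. The bond changes are shared too. Two bonds form, C3-C5 and O7-C9. C5-C9 drops to a single bond, C3-N6 is drawn triple at the start and double in the product, and the formal charges on N6 and O7 are gone. As drawn, no bond breaks.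

Now the one change, the second group on C9. In the methyl member it is another methyl, which makes the alkene isobutene. In the fluoro member it is a fluorine. Note to self: this group sits directly on C9, a reacting atom, the alkene carbon that ends up bonded to O7. The ring fluorine is further off and belongs to both members.

Each product is an isoxazoline, a five-membered ring of O7, N6, C3, C5 and C9, with the para-fluorophenyl ring on C3. The methyl member's product has two methyl groups on C9. The fluoro member's product has one methyl and one fluorine on C9, a stereocentre drawn in one configuration.

Which barrier is the lower is said only for gaps over 1.0 kcal/mol; every barrier below is an electronic energy in the gas phase; no structure is optimised anew for either level: the geometries are those of B3LYP-D3(BJ)/def2-SVP; both members' barriers are counted from the separated molecules.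

At B3LYP-D3(BJ)/def2-SVP one finds a barrier of 8.2 kcal/mol for the methyl member and of 9.8 kcal/mol for the fluoro member; the gap is 1.6 kcal/mol, and the lower barrier is the methyl member's.

At ωB97M-V/def2-TZVP the barrier is 13.1 kcal/mol for the methyl member and 14.7 kcal/mol for the fluoro member; the gap is 1.6 kcal/mol, and the lower barrier is the methyl member's.

The methyl member's barrier moves by +4.9 kcal/mol from B3LYP-D3(BJ)/def2-SVP to ωB97M-V/def2-TZVP, the fluoro member's by +4.9 kcal/mol; the gap, the fluoro member's barrier less the methyl member's, stays at +1.6 kcal/mol: unchanged to the tenth.

Among 781 counted pairs that 884 reactions of the class form, a gap moves by 0.3 kcal/mol in the median where a barrier moves by 4.8 kcal/mol (sizes alone), and by 0.6 kcal/mol or less in eight pairs of ten; among the 445 pairs with a called gap at B3LYP-D3(BJ)/def2-SVP the order is the same at ωB97M-V/def2-TZVP for 409, the other way round for none and too close to call for 36; this pair is among those counted.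

As for a further pair of this class, the gap at B3LYP-D3(BJ)/def2-SVP carries over to ωB97M-V/def2-TZVP as it is, within 0.6 kcal/mol in eight cases of ten; the barriers themselves move at least twice as far: 4.8 kcal/mol in the median against 0.3 kcal/mol; these numbers are on the change of level alone, not on how true either level is.

Worked on this pair: a move of 0.0 kcal/mol, within the allowance of 0.6 kcal/mol; the pair's order holds: the methyl member has the lower barrier at B3LYP-D3(BJ)/def2-SVP and at ωB97M-V/def2-TZVP.

How often such an estimate holds was counted on some computed cases of the class; for further cases it may hold less often.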